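`C[C:4]#[N+:2][N-:5]c1ccc([N+](=O)[O-])cc1.FC(F)(F)[N:3]=[CH2:1]`

The question is what changing the group on N3 from cyanomethyl to trifluoromethyl does to the barrier and to the transition state of this ring closure. The molecule `C[C:4]#[N+:2][N-:5]c1ccc([N+](=O)[O-])cc1` carries a methyl group on C4 and a nitrophenyl group on N5, and it is common to both members. The partner `FC(F)(F)[N:3]=[CH2:1]` carries a trifluoromethyl group on N3, and the partner `N#CC[N:3]=[CH2:1]` carries a cyanomethyl group on that same atom. For the trifluoromethyl member the reaction as drawn is `C[C:4]#[N+:2][N-:5]c1ccc([N+](=O)[O-])cc1.FC(F)(F)[N:3]=[CH2:1]>>C[C:4]1=[N:2][N:5](c2ccc([N+](=O)[O-])cc2)[CH2:1][N:3]1C(F)(F)F`. Two bonds form, C4-N3 and N5-C1, while N3-C1 drops to a single bond and C4-N2 drops from a triple to a double bond. The products `C[C:4]1=[N:2][N:5](c2ccc([N+](=O)[O-])cc2)[CH2:1][N:3]1C(F)(F)F` and `C[C:4]1=[N:2][N:5](c2ccc([N+](=O)[O-])cc2)[CH2:1][N:3]1CC#N` each hold a five-membered ring. The varied group stands on N3, an atom that gains a bond, and C1, the atom that gains the other bond, is the neighbour of N3.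

What does the change do to the barrier? Does each new bond respond to it, and what becomes of the charges on the reacting atoms and of the end of the step?

Here the level is ωB97M-V/def2-TZVP//B3LYP-D3(BJ)/def2-SVP in the gas phase, energies are told in electronic energy and a barrier is measured from the separated molecules, save where something else is named. For the barrier itself, from the cyanomethyl member to the trifluoromethyl member the barrier in electronic energy above the separated molecules at ωB97M-V/def2-TZVP//B3LYP-D3(BJ)/def2-SVP in the gas phase goes down by 5.1 kcal/mol, from 3.2 kcal/mol to -1.9 kcal/mol. Beside this stands a second pair of barriers: the barrier in electronic energy above the separated molecules at B3LYP-D3(BJ)/def2-SVP in the gas phase for the cyanomethyl member, -1.1 kcal/mol, is higher than that for the trifluoromethyl member, -5.0 kcal/mol.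

Now the two transition states. By bond order is meant the Wiberg bond order in the IAO basis, by charge the IAO charge, at B3LYP-D3(BJ)/def2-SVP. As for their place on the path, the transition state is early in both members.

The change sits on N3. The bond to ask about next is C4-N3, the one that N3 gains. In the optimised structures, C4-N3 at the transition state of the cyanomethyl member, 2.18 Å, is shorter than that bond at the transition state of the trifluoromethyl member, 2.27 Å. The other new bond reaches C1, the neighbour of N3, and there N5-C1 at the transition state of the trifluoromethyl member, 2.20 Å, is shorter than that bond at the transition state of the cyanomethyl member, 2.40 Å.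

How do the two bonds stand within each member? N5-C1 at the transition state of the cyanomethyl member, 2.40 Å, is longer than C4-N3, 2.18 Å. In terms of progress, at the transition state of the cyanomethyl member, C4-N3 and N5-C1 are about equally far along. For the other member, C4-N3 at the transition state of the trifluoromethyl member, 2.27 Å, is longer than N5-C1, 2.20 Å.

Next come the charges on the atoms that meet in the new bonds. The charge on N3 at the transition state of the cyanomethyl member, -0.28 e, is more positive than that at the transition state of the trifluoromethyl member, -0.36 e. Across the new bond from that atom, the charge on C4 at the transition state of the trifluoromethyl member, 0.17 e, is more positive than that at the transition state of the cyanomethyl member, 0.13 e, and at the neighbour of N3, the charge on C1 at the transition state of the trifluoromethyl member, -0.07 e, is more positive than that at the transition state of the cyanomethyl member, -0.10 e.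

Where does the step end in each member? For the step as a whole, the reaction energy in electronic energy between the separate, relaxed molecules of the two sides at ωB97M-V/def2-TZVP//B3LYP-D3(BJ)/def2-SVP in the gas phase for the trifluoromethyl member, -64.9 kcal/mol, is lower than that for the cyanomethyl member, -63.6 kcal/mol.

How does the C4-N3 distance at the transition state go with the barrier here?

In this pair the lower barrier in electronic energy above the separated molecules at ωB97M-V/def2-TZVP//B3LYP-D3(BJ)/def2-SVP in the gas phase goes with the longer C4-N3 distance at the transition state.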